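Faced with `C[CH:7]=[CH2:5].NC[NH:3][CH2:1][CH3:4]>>NC[N:3]=[CH2:1].C[CH:7]([CH3:5])[CH3:4]`, the forecaster thought of a group transfer of the ene type, one in which a carbon would migrate along with a hydrogen. Partner A is `[CH3:4][CH2:1][NH:3]CN`, which bears C1, H3, N3 and C4, and partner B is `[CH2:5]=[CH:7]C`, which bears C5 and C7. In partner A, N3 bears H3 and an aminomethyl group, and it is joined to C1 of an ethyl group whose methyl carbon is C4. In partner B, C5 is the terminal alkene carbon and C7 is the internal one, which bears the methyl group. The products are `[CH2:1]=[N:3]CN` and `C[CH:7]([CH3:5])[CH3:4]`. As drawn, C5-H3 and C7-C4 form, H3-N3 and C4-C1 break, C1-N3 rises to a double bond and C7-C5 drops to a single bond. The reacting atoms form a ring of six atoms at the transition state.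

The forecaster reasoned that this step would be much harder than an ordinary ene step that moves hydrogen alone. The forecaster argued that a saturated carbon would have to pass between two centres through a weak bridging arrangement. The forecaster judged the breaking carbon-carbon bond to be strong and unactivated. The nitrogen lone pair should help only modestly, and the aminomethyl group on N3 should add little beyond some donation into the developing double bond. The forecaster reasoned from these points to one figure for the barrier. The forecaster pictured the carbon migration as the hard part of the step and expected a central transition state. The hydrogen should by then be substantially transferred, and the forecaster guessed a length for H3-N3 and another for C5-H3.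

The account of the calculation can begin with the energies. Barriers are counted from the separated molecules; unless something else is named they are given in electronic energy, in the gas phase, at B3LYP-D3(BJ)/def2-SVP. Across the whole step the calculation finds a reaction energy of -5.9 kcal/mol in electronic energy between the separate, relaxed molecules of the two sides at B3LYP-D3(BJ)/def2-SVP in the gas phase. The climb to the saddle point has three estimates. One is a barrier in electronic energy above the separated molecules at ωB97M-V/def2-TZVP//B3LYP-D3(BJ)/def2-SVP in the gas phase that comes to 94.4 kcal/mol. Another is a barrier in electronic energy above the separated molecules at M06-2X/def2-TZVP//B3LYP-D3(BJ)/def2-SVP in the gas phase that comes to 93.1 kcal/mol. The third is a barrier in electronic energy above the separated molecules at B3LYP-D3(BJ)/def2-SVP in the gas phase that comes to 84.5 kcal/mol. The blind forecast of 60.0 kcal/mol for the barrier in electronic energy above the separated molecules at B3LYP-D3(BJ)/def2-SVP in the gas phase was 24.5 kcal/mol too low.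

The path runs in one stage. Between the frontier orbitals of the two partners, the gap from the HOMO of partner B to the LUMO of partner A at B3LYP-D3(BJ)/def2-SVP, 8.4 eV, is larger than the gap from the HOMO of partner A to the LUMO of partner B at B3LYP-D3(BJ)/def2-SVP, 6.4 eV.

The geometry of the saddle point comes next, starting with the hydrogen in transit. The departing hydrogen is held by H3-N3 measuring 1.02 Å at the reactant end of the path and then by H3-N3 measuring 1.23 Å at the transition state. The forecast of 1.30 Å for H3-N3 was 0.07 Å too long, which counts as a hit. For the new bond on C5, the optimised structures have C5-H3 measuring 1.10 Å at the product end of the path and C5-H3 measuring 1.40 Å at the transition state. The forecast of 1.40 Å for C5-H3 was exactly right, which counts as a hit. The carbon in transit is C4. The bond that it leaves appears as C4-C1 measuring 1.53 Å at the reactant end of the path and then as C4-C1 measuring 2.35 Å at the transition state. The bond that it makes to the alkene appears as C7-C4 measuring 2.29 Å and then as C7-C4 measuring 1.53 Å at the product end of the path.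

Charges and bond orders carry the account on from the lengths. Charges are IAO charges and bond orders are Wiberg bond orders in the IAO basis. At the nitrogen, the calculation sets -0.42 e on N3 at the reactant end of the path beside -0.28 e on N3 at the transition state. The migrating carbon shows -0.40 e on C4 at the reactant end of the path and then -0.54 e on C4 at the transition state. The terminal alkene carbon shows -0.31 e on C5 at the reactant end of the path and then -0.44 e on C5 at the transition state. Between the two molecules, partner A has given up 0.08 e of charge at the transition state, and partner B has taken up 0.08 e of charge at the transition state.

On the side of the bonds that break, the bond order of H3-N3 at the transition state, 0.50, is larger than that of C4-C1, 0.35. On the side of the bonds that form, the bond order of C7-C4 at the transition state, 0.47, is larger than that of C5-H3, 0.39. The two remaining bonds of the ring appear as C1-N3 with a bond order of 1.54 at the transition state and C7-C5 with a bond order of 1.38.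

How far has each bond come at the saddle point? For the two new bonds, C5-H3 has made 40% of its change in bond order, and C7-C4 has made 46% of its change in bond order. For the two old ones, H3-N3 has made 45% of its change in bond order, and C4-C1 has made 65% of its change in bond order. At the transition state, H3-N3 is less advanced than C4-C1. On average the four forming and breaking bonds stand at 49% of their change in bond order at the transition state. The blind forecast that the transition state would be central holds: this is a central transition state.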